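Which bonds does the step `CC[S:5]([CH2:3][CH3:2])=[N:7]S(=O)(=O)c1c(F)c(F)c(F)c(F)c1F>>[CH2:2]=[CH2:3].CC[S:5][NH:7]S(=O)(=O)c1c(F)c(F)c(F)c(F)c1F` make and break, and what stands on each of its two sides? H2-N7 forms, while H2-C2 and C3-S5 break. The step drawn here, read from left to right, is a syn elimination of a sulfilimine over five centres, the nitrogen taking the beta hydrogen, giving an alkene and a sulfenamide. The left side is a single molecule, `CC[S:5]([CH2:3][CH3:2])=[N:7]S(=O)(=O)c1c(F)c(F)c(F)c(F)c1F`, in which the sulfur atom S5 bears two ethyl groups and is drawn with a double bond to the nitrogen atom N7. One of these ethyl groups is the reacting one: its methylene carbon C3 is the atom bound to S5, and its methyl carbon C2 bears H2 among three hydrogens. N7 bears no hydrogen on this side. It carries a sulfonyl group, whose sulfur holds two oxygen atoms and a benzene ring with five fluorine atoms. The drawing places no formal charge on any atom of this molecule. The right side holds two molecules. One is ethene, `[CH2:2]=[CH2:3]`, built from C2 and C3 with two hydrogens on each carbon: C2-C3 rises to a double bond. The other is the sulfenamide `CC[S:5][NH:7]S(=O)(=O)c1c(F)c(F)c(F)c(F)c1F`, in which S5 has lost C3 and keeps its remaining ethyl group. N7 in this molecule carries H2 beside its sulfonyl group, and the sulfur-nitrogen bond is drawn single. The level is B3LYP-D3(BJ)/def2-SVP in the gas phase, for geometries and harmonic frequencies too; the class is one in which one molecule becomes two; the two reaction energies told here are taken between the separate, relaxed molecules of the two sides, as the product side's energy less the reactant side's; each species counts as an ideal gas at 1 atm, 298.15 K; what is called the entropy term is minus the temperature times the change of entropy: plus where entropy is lost, minus where it is gained. In electronic energy the reaction energy is 3.5 kcal/mol, in free energy -10.8 kcal/mol: this step's correction comes to -14.3 kcal/mol. One molecule ends as two, so vibration has turned into free motion: the entropy term alone comes to -12.1 kcal/mol; the rest of the correction, -2.2 kcal/mol, is zero-point energy and thermal enthalpy. Taking every class together, over 8,900 computed steps in which one molecule becomes two, none larger than 27 non-hydrogen atoms, the median correction is -15.2 kcal/mol, four in five from -17.1 kcal/mol to -13.4 kcal/mol; so the rule by the count of molecules reads, for a step of no known class: its electronic reaction energy less 15.2 kcal/mol, with 1.9 kcal/mol as the margin. The margin is too narrow for some kinds of splitting, though, which take off about 18 kcal/mol. Counting this class alone, 95 steps give a median correction of -13.7 kcal/mol, four in five between -15.0 kcal/mol and -13.3 kcal/mol; this step lies inside that range. To estimate the reaction energy in free energy of a further step of this class, take 13.7 kcal/mol off its electronic reaction energy and allow a margin of 1.3 kcal/mol (how far that range reaches from its median: at least four in five of the counted steps stay within that margin); the two margins come from how far the corrections scatter; the error of the level itself is in neither. The rule by the count of molecules, worked on this step, gives -11.7 kcal/mol where the calculation has -10.8 kcal/mol: 0.9 kcal/mol apart, inside that rule's margin of 1.9 kcal/mol. Worked with the class's median, 3.5 kcal/mol less 13.7 kcal/mol comes to -10.2 kcal/mol, which lies 0.6 kcal/mol from the computed -10.8 kcal/mol, inside the class's margin of 1.3 kcal/mol; on this step the class's rule is the closer of the two.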